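Before any energy, what do the structures themselves show? The reaction as drawn is `Fc1ccc([N:6]=[N+:9]=[N-:7])cc1.C[C:8]#[C:3]c1ccoc1>>C[c:8]1[n:7][n:9][n:6](-c2ccc(F)cc2)[c:3]1-c1ccoc1`. N6 bears the fluorophenyl ring, N7 is the far end of the azide, and N9 stands between them. On the alkyne, C3 bears the furyl ring and C8 bears the methyl group. The bonds that form are N6-C3 and N7-C8, so a five-membered triazole ring closes. N6 and C3 are neighbours in that ring, so the fluorophenyl and furyl groups stand on neighbouring ring atoms.

As drawn, from left to right, this step is a 1,3-dipolar cycloaddition of an azide to an alkyne.

How hard would the structures lead one to think this step is? The forecaster judged this internal alkyne to be a sluggish partner. Neither the methyl group nor the furyl ring should activate it strongly as an acceptor. The linear azide should have to distort considerably to reach the transition state. The forecaster reasoned that two new sigma bonds and the loss of the azide should release energy; it thought that lost conjugation of the furyl ring should return some of that.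

What has to be fixed before a number means anything? What follows is electronic energy at ωB97M-V/def2-TZVP on geometries from B3LYP-D3(BJ)/def2-SVP in the gas phase, with each barrier counted from the separated molecules, wherever nothing else is named. On those terms, the calculation arrives at a 19.8 kcal/mol barrier at ωB97M-V/def2-TZVP//B3LYP-D3(BJ)/def2-SVP in the gas phase, in electronic energy, above the separated molecules. The blind forecast of 27.0 kcal/mol for the barrier in electronic energy above the separated molecules at ωB97M-V/def2-TZVP//B3LYP-D3(BJ)/def2-SVP in the gas phase lies 7.2 kcal/mol over the calculated value.

But is bare electronic energy the quantity one needs? Next comes a 20.4 kcal/mol barrier at ωB97M-V/def2-TZVP//B3LYP-D3(BJ)/def2-SVP in the gas phase, in electronic energy with zero-point energy, above the separated molecules. One kind further stands a 20.1 kcal/mol barrier at ωB97M-V/def2-TZVP//B3LYP-D3(BJ)/def2-SVP in the gas phase, in enthalpy, above the separated molecules. Free energy opens with a 34.1 kcal/mol barrier at ωB97M-V/def2-TZVP//B3LYP-D3(BJ)/def2-SVP in the gas phase, in free energy (harmonic, 1 atm), above the separated molecules. Low modes treated after Grimme give a 34.8 kcal/mol barrier at ωB97M-V/def2-TZVP//B3LYP-D3(BJ)/def2-SVP in the gas phase, in free energy (low modes after Grimme, 1 atm), above the separated molecules. The standard state of a free energy for dissolved molecules is the reference concentration at which each species is counted, a fixed amount per litre in place of a fixed gas pressure. That choice gives a 32.2 kcal/mol barrier at ωB97M-V/def2-TZVP//B3LYP-D3(BJ)/def2-SVP in the gas phase, in free energy (harmonic, 1 M), above the separated molecules. With both changes in place stands a 32.9 kcal/mol barrier at ωB97M-V/def2-TZVP//B3LYP-D3(BJ)/def2-SVP in the gas phase, in free energy (low modes after Grimme, 1 M), above the separated molecules.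

How much hangs on the method? Level after level on the same structures (the saddle point and the minima on both sides, from B3LYP-D3(BJ)/def2-SVP), the barrier in electronic energy above the separated molecules in the gas phase reads 13.9 kcal/mol at B3LYP-D3(BJ)/def2-SVP, 18.8 kcal/mol at M06-2X/6-31G(d), 23.2 kcal/mol at M06-2X/def2-TZVP and 19.8 kcal/mol at ωB97M-V/def2-TZVP. Taken against the geometries' own level, in electronic energy in the gas phase, the change from B3LYP-D3(BJ)/def2-SVP to M06-2X/6-31G(d)//B3LYP-D3(BJ)/def2-SVP raises the barrier, counted from the separated molecules, by 4.9 kcal/mol. In the next comparison, in electronic energy in the gas phase, the change from B3LYP-D3(BJ)/def2-SVP to M06-2X/def2-TZVP//B3LYP-D3(BJ)/def2-SVP raises the barrier, counted from the separated molecules, by 9.3 kcal/mol.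

What does a surrounding continuum do to the saddle point? At B3LYP-D3(BJ)/def2-SVP, in electronic energy, a conductor-like polarizable continuum model of toluene in place of the gas phase raises the barrier, counted from the separated molecules, by 1.3 kcal/mol, while at B3LYP-D3(BJ)/def2-SVP, in electronic energy, the SMD (solvation model based on density) continuum model of toluene in place of the gas phase moves the barrier, counted from the separated molecules, by 0.7 kcal/mol: the two values count as about the same. Turning to the other medium, at B3LYP-D3(BJ)/def2-SVP, in electronic energy, a conductor-like polarizable continuum model of acetonitrile in place of the gas phase raises the barrier, counted from the separated molecules, by 2.2 kcal/mol, while at B3LYP-D3(BJ)/def2-SVP, in electronic energy, the SMD (solvation model based on density) continuum model of acetonitrile in place of the gas phase raises the barrier, counted from the separated molecules, by 1.6 kcal/mol.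

Where, finally, does the step lead? The step has a reaction energy of -62.7 kcal/mol at ωB97M-V/def2-TZVP//B3LYP-D3(BJ)/def2-SVP in the gas phase, in electronic energy, between the minima at the two ends of the path. The geometries give a reaction energy of -58.7 kcal/mol at B3LYP-D3(BJ)/def2-SVP in the gas phase, in electronic energy, between the minima at the two ends of the path. The calculation also has a reaction energy of -70.6 kcal/mol at ωB97M-V/def2-TZVP//B3LYP-D3(BJ)/def2-SVP in the gas phase, in electronic energy, between the separate, relaxed molecules of the two sides. The blind forecast of -56.0 kcal/mol for the reaction energy in electronic energy between the separate, relaxed molecules of the two sides at ωB97M-V/def2-TZVP//B3LYP-D3(BJ)/def2-SVP in the gas phase lies 14.6 kcal/mol over the calculated value.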